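Notes on the pair, starting from what is drawn. The ylide `C/[N+:3]([CH2-:4])=[CH:2]/C#N` is common to both reactions: N3 carries a methyl group, C4 is a bare methylene end with the formal negative charge, and C2 carries the cyano group and one hydrogen. The alkene partner is `CC(=O)N[CH:6]=[CH2:1]` in the acetamido member and `C[CH:6]=[CH2:1]` in the methyl member. C1 is a plain methylene end in both. The one thing that varies is the group on C6, acetamido joined through its nitrogen or methyl joined through carbon, and C6 is itself an atom that gains a bond. Two bonds form, C2-C6 and C4-C1, and C6-C1 and C2-N3 each drop to a single bond. Each product is a five-membered ring with one nitrogen in it. Both members go through an exo transition state.

The forecaster reasoned that the cyano group on C2 would pull electron density out of the ylide and make it the electron-poor partner. The forecaster argued that the alkene would then react best with a high donating orbital. It reasoned that the nitrogen lone pair on C6 would be a much stronger donor than a methyl group. That should give the acetamido alkene a smaller frontier gap and a more stabilizing interaction at the transition state. The forecaster expected a distortion penalty from lost conjugation at C6, but it judged the orbital gain to outweigh that penalty. The methyl group would offer nothing comparable. The forecaster expected the acetamido member to have the lower barrier and guessed a size for the gap.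

For the energies, unless something else is named, an energy here is an electronic energy at ωB97M-V/def2-TZVP on geometries from B3LYP-D3(BJ)/def2-SVP in the gas phase, and a barrier is counted from the separated molecules. The blind forecast that the acetamido member would have the lower barrier holds: the barrier in electronic energy above the separated molecules at ωB97M-V/def2-TZVP//B3LYP-D3(BJ)/def2-SVP in the gas phase for the methyl member, 3.4 kcal/mol, is higher than that for the acetamido member, -0.3 kcal/mol. On the size of the effect, the blind forecast of 3.0 kcal/mol for the gap by which the acetamido member would lie below the other, both barriers taken in electronic energy above the separated molecules at ωB97M-V/def2-TZVP//B3LYP-D3(BJ)/def2-SVP in the gas phase, came out 0.7 kcal/mol too small, which counts as a hit. From member to member the calculation finds that the barrier in electronic energy above the separated molecules at ωB97M-V/def2-TZVP//B3LYP-D3(BJ)/def2-SVP in the gas phase of the acetamido member lies 3.7 kcal/mol below that of the methyl member.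

Now the transition states. The varied group stands on C6. The bond to ask about next is C2-C6. In the optimised structures, C2-C6 at the transition state of the acetamido member, 2.78 Å, is longer than that bond at the transition state of the methyl member, 2.62 Å. C4-C1 is the new bond at C1, the neighbour of the atom that holds the group. For this one the computed structures have it that C4-C1 at the transition state of the methyl member, 2.26 Å, is longer than that bond at the transition state of the acetamido member, 2.20 Å. Inside each structure, C4-C1 at the transition state of the methyl member, 2.26 Å, is shorter than C2-C6, 2.62 Å, and C4-C1 at the transition state of the acetamido member, 2.20 Å, is shorter than C2-C6, 2.78 Å.

Bond orders now. By bond order is meant the Wiberg bond order in the IAO basis, at B3LYP-D3(BJ)/def2-SVP. At the transition state of the acetamido member, C4-C1 is further along than C2-C6. Set side by side, the two members are about the same in the share of its change in bond order that C2-C6 has made and the share of its change in bond order that C4-C1 has made, all at the transition state. Along the path, the transition state is early in both members. At the end of the step, the reaction energy in electronic energy between the separate, relaxed molecules of the two sides at ωB97M-V/def2-TZVP//B3LYP-D3(BJ)/def2-SVP in the gas phase for the methyl member, -62.6 kcal/mol, and that for the acetamido member, -62.8 kcal/mol, are about the same. One more pair of barriers belongs here: the barrier in electronic energy above the separated molecules at B3LYP-D3(BJ)/def2-SVP in the gas phase for the acetamido member, -5.2 kcal/mol, is lower than that for the methyl member, -0.1 kcal/mol.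

And the C2-C6 distance at the transition state, how does it go with the barrier?

In this pair the lower barrier in electronic energy above the separated molecules at ωB97M-V/def2-TZVP//B3LYP-D3(BJ)/def2-SVP in the gas phase goes with the longer C2-C6 distance at the transition state.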